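A synthetic chemist gets the forecaster's position at once: it had the drawn structures and the bonds that change, and it saw no number from any calculation. The step it faced was this: `C(O)Cn1nc(C)c(C[N:9]([C@@H](c2ccccc2)c2nccn2C)CCC[CH2:6][Br:8])c1C>>[C@@H]([N+:9]1(Cc2c(C)n(CCO)nc2C)[CH2:6]CCC1)(c1n(C)ccn1)c1ccccc1.[Br-:8]`. As drawn, the step is a cyclisation in which an amine drives out bromide from its own chain.

In the reactant, N9 is a neutral amine with three carbon groups. One is a four-carbon chain ending at C6, which bears Br8. The second is a methylene on a substituted pyrazole ring. The third is a carbon that holds a phenyl ring and a methylimidazole ring. In the product, the nitrogen bears a positive charge and sits in a five-membered ring, with bromide as a separate anion. One bond forms, N9-C6, and one breaks, C6-Br8.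

The forecaster reasoned that a neutral molecule gives a cation and an anion here, and that nothing in the gas phase would ease the developing bromide. It thought that a primary carbon and a good leaving group should lower the cost, and that the tether should hold the nitrogen lone pair near C6. Against that, the forecaster judged that the two large groups on N9 should make quaternization costly and the nitrogen less nucleophilic. From these effects a single figure for the barrier was expected. The forecaster reasoned that charge separation in the gas phase would demand strong stretching of C6-Br8 in the transition structure. It thought that the ring tether and a late transition state should make N9-C6 fairly short there.

Now for the calculation. Behind both energies and geometries stands a neural network potential, OrbMol v2. Energies are gas-phase electronic energy, measured from the reactant-side minimum.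

For the step as a whole, the calculation returns a 6.5 kcal/mol reaction energy, from start to end of the path, with the products together as an ion pair. The cost of getting over the top is a barrier of 26.8 kcal/mol, and the blind forecast of 25.0 kcal/mol for the barrier ended up 1.8 kcal/mol too low. The path was followed from one initial conformer.

Next come the two changing bonds. Bond orders are of Wiberg's kind, from GFN2-xTB. They appear with N9-C6 with a bond order of 0.31 at the saddle point and C6-Br8 with a bond order of 0.56. By these bond orders, the transition state lies earlier than the late one that the forecaster expected.

For the bond to bromine, the computation yields C6-Br8 measuring 1.96 Å at the reactant end of the path, and next to it stands a C6-Br8 distance of 2.49 Å in the transition structure. The guess of 2.60 Å for C6-Br8 came out 0.11 Å too long.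

The new bond shows N9-C6 of length 1.53 Å at the path's end and an N9-C6 distance of 2.09 Å in the transition state. The guess of 2.05 Å for N9-C6 turned out 0.04 Å too short. The potential imitates ωB97M-V with def2-TZVPD. The reaction energy is uphill only because nothing solvates the ions in the gas phase: in a polar solvent such a ring closure runs downhill, to the ammonium salt.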